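The question is this: in `[N-:4]=[N+:3]=[O:8].C[C:7](C)=[CH:6]OC(F)(F)F>>C[C:7]1(C)[O:8][N:3]=[N:4][C@@H:6]1OC(F)(F)F`, which bonds are new on the product side, which are gone, and between which labelled atoms?

The ring in which the bonds change has five atoms, O8, N3, N4, C6 and C7, three from one molecule and two from the other. The step drawn here, read from left to right, is a 1,3-dipolar cycloaddition of nitrous oxide to an alkene. Nitrous oxide, `[N-:4]=[N+:3]=[O:8]`, is an open chain of three atoms, N4, N3 and O8, drawn with two double bonds, a formal negative charge on the end atom N4 and a formal positive charge on the central atom N3. The alkene, `C[C:7](C)=[CH:6]OC(F)(F)F`, has its double bond between C6 and C7. C7 carries two methyl groups. C6 carries one hydrogen and an oxygen that bears the trifluoromethyl group. The product, `C[C:7]1(C)[O:8][N:3]=[N:4][C@@H:6]1OC(F)(F)F`, is a single molecule with no formal charges, and its ring is closed by two new bonds. O8-C7 forms at the carbon with the two methyl groups, and N4-C6 forms at the carbon with the hydrogen. The central atom N3 takes no new bond. No pair of bonded atoms comes apart: O8-N3 drops to a single bond, and C7-C6 drops to a single bond. C6 is a stereocentre in the product, drawn with one configuration.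

Both reaction energies are differences between the separate, relaxed molecules of the two sides, product side less reactant side; energies, geometries and harmonic frequencies alike come from B3LYP-D3(BJ)/def2-SVP, gas phase; throughout this class two molecules become one; 298.15 K, every species an ideal gas at 1 atm. The electronic reaction energy of this step, -6.8 kcal/mol, becomes 8.4 kcal/mol in free energy: the correction amounts to +15.2 kcal/mol. Two molecules end as one, so free motion has turned into vibration: the entropy term alone comes to +13.4 kcal/mol; zero-point energy and thermal enthalpy make up the other +1.8 kcal/mol of the correction. Taking every class together, over 22,021 computed steps in which two molecules become one, none larger than 28 non-hydrogen atoms, the corrections have their median at +18.1 kcal/mol; +16.1 kcal/mol to +19.7 kcal/mol holds four in five; for a similar step of a class not counted here: add 18.1 kcal/mol to its electronic reaction energy; margin 2.0 kcal/mol. That margin comes from the classes counted, most of them cycloadditions, and does not hold for every class: many steps that join two molecules add only about 15 kcal/mol. For the 152 steps counted in this class alone the correction has a median of +14.3 kcal/mol and spans +13.6 kcal/mol to +15.3 kcal/mol in four cases of five; this step's own correction lies inside that range. Knowing the class sharpens the estimate: add 14.3 kcal/mol to the electronic reaction energy of a further step to reach the one in free energy, margin 1.0 kcal/mol (how far that range reaches from its median); neither margin says how accurate a reaction energy is at this level: each measures the spread of the correction. The coarser rule, worked on this step, gives 11.3 kcal/mol where the calculation has 8.4 kcal/mol: 2.9 kcal/mol apart, outside the coarser rule's margin of 2.0 kcal/mol. By the class's median, -6.8 kcal/mol plus 14.3 kcal/mol, the estimate for this step is 7.5 kcal/mol: a gap of 0.9 kcal/mol to the computed 8.4 kcal/mol, inside the class's margin of 1.0 kcal/mol; of the two the class's rule lands nearer.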